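`C/[CH:1]=[N+:7](/C)[O-:9].CO[CH:4]=[CH2:5]`

How much does the barrier of this step depend on the level of theory I pick?

Let us start from the ring of atoms in which the bonds change: at the saddle point the reacting atoms C1, N7, O9, C4 and C5 form a ring of five atoms, and that saddle point is the endo one. The reaction as drawn is `C/[CH:1]=[N+:7](/C)[O-:9].CO[CH:4]=[CH2:5]>>CO[C@@H:4]1[O:9][N:7](C)[C@@H:1](C)[CH2:5]1`. The step drawn here, read from left to right, is a 1,3-dipolar cycloaddition of a nitrone to an alkene.

Read the two partners atom by atom. In the left-hand molecule C1 carries a methyl group and a hydrogen and stands double-bonded to N7. N7 carries a second methyl group and the formal positive charge, and O9 on N7 carries the formal negative charge. In the right-hand molecule C4 carries the methoxy group, and C5 is the methylene end of the double bond. Two bonds form, C1-C5 and O9-C4, in the same step. C1-N7 drops to a single bond, and so does C5-C4.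

The saddle point and the minima on both sides were optimised at B3LYP-D3(BJ)/def2-SVP. Two further levels, M06-2X/6-311+G(d,p) and M06-2X/def2-TZVP, are single points on those geometries. Three questions are open. What does each further level do to the barrier? How high is the barrier at each level? And what becomes of the reaction energy? Unless something else is named, an energy here is an electronic energy at B3LYP-D3(BJ)/def2-SVP in the gas phase and a barrier is counted from the separated molecules.

Take the shifts in turn, one single point after the other. For the first, from B3LYP-D3(BJ)/def2-SVP to M06-2X/6-311+G(d,p)//B3LYP-D3(BJ)/def2-SVP the barrier, counted from the separated molecules, rises by 5.2 kcal/mol; both barriers are in electronic energy in the gas phase. For the second, from B3LYP-D3(BJ)/def2-SVP to M06-2X/def2-TZVP//B3LYP-D3(BJ)/def2-SVP the barrier, counted from the separated molecules, rises by 7.4 kcal/mol; both barriers are in electronic energy in the gas phase.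

Now for the barriers themselves, in the same order of levels. The calculation gives a barrier of 8.4 kcal/mol in electronic energy above the separated molecules at B3LYP-D3(BJ)/def2-SVP in the gas phase. The first single point yields a barrier of 13.6 kcal/mol in electronic energy above the separated molecules at M06-2X/6-311+G(d,p)//B3LYP-D3(BJ)/def2-SVP in the gas phase. The second single point has a barrier of 15.8 kcal/mol in electronic energy above the separated molecules at M06-2X/def2-TZVP//B3LYP-D3(BJ)/def2-SVP in the gas phase.

Last comes the energy between the two sides of the step, the separated reactants on one and the product on the other. The step comes out with a reaction energy that comes to -32.8 kcal/mol in electronic energy between the separate, relaxed molecules of the two sides at B3LYP-D3(BJ)/def2-SVP in the gas phase. The first single point carries a reaction energy that comes to -36.4 kcal/mol in electronic energy between the separate, relaxed molecules of the two sides at M06-2X/6-311+G(d,p)//B3LYP-D3(BJ)/def2-SVP in the gas phase. The second single point ends on a reaction energy that comes to -34.3 kcal/mol in electronic energy between the separate, relaxed molecules of the two sides at M06-2X/def2-TZVP//B3LYP-D3(BJ)/def2-SVP in the gas phase.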